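In `C=C/[CH:6]=[N+:3](/C)[O-:7].C/[CH:2]=[CH:1]/[N+](=O)[O-]>>C=C[C@@H:6]1[N:3](C)[O:7][C@@H:1]([N+](=O)[O-])[C@@H:2]1C`, the bonds to be made are C6-C2 and O7-C1. No bond is drawn as broken outright: C6-N3 drops to a single bond, and C2-C1 drops to a single bond. As drawn, from left to right, this step is a 1,3-dipolar cycloaddition of a nitrone to an alkene.

Before any number, a sceptic asks where the structures come from. The saddle point and the minima on both sides were optimised at B3LYP-D3(BJ)/def2-SVP, and each other level here is a single point on those geometries. At the saddle point the reacting atoms form a ring of five atoms, and the shape is endo, with the nitro group as the reference group. How high is the barrier at the level of the geometries? What do the other levels give on the same structures? And what separates the two sides of the step?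

Unless something else is named, an energy here is an electronic energy at B3LYP-D3(BJ)/def2-SVP in the gas phase and a barrier is counted from the separated molecules. For the barrier at the level of the geometries, the calculation finds a 9.4 kcal/mol barrier above the separated molecules, in electronic energy at B3LYP-D3(BJ)/def2-SVP in the gas phase. The first single point brings a 19.1 kcal/mol barrier above the separated molecules, in electronic energy at B3LYP/def2-SVP//B3LYP-D3(BJ)/def2-SVP in the gas phase. Next comes a 14.5 kcal/mol barrier above the separated molecules, in electronic energy at ωB97M-V/def2-TZVP//B3LYP-D3(BJ)/def2-SVP in the gas phase.

Now the two ends of the path, taken in the same sequence of levels. The level of the geometries has a reaction energy that comes to -25.8 kcal/mol between the separate, relaxed molecules of the two sides, in electronic energy at B3LYP-D3(BJ)/def2-SVP in the gas phase. The first single point brings a reaction energy that comes to -17.1 kcal/mol between the separate, relaxed molecules of the two sides, in electronic energy at B3LYP/def2-SVP//B3LYP-D3(BJ)/def2-SVP in the gas phase. Next comes a reaction energy that comes to -32.2 kcal/mol between the separate, relaxed molecules of the two sides, in electronic energy at ωB97M-V/def2-TZVP//B3LYP-D3(BJ)/def2-SVP in the gas phase.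

That leaves the barrier once more: which way does each shift go, and by how much? Take one term of the geometries' own level: at B3LYP-D3(BJ)/def2-SVP, in electronic energy, the D3(BJ) dispersion term lowers the barrier, counted from the separated molecules, by 9.7 kcal/mol. Then the remaining single point: in electronic energy in the gas phase, the change from B3LYP-D3(BJ)/def2-SVP to ωB97M-V/def2-TZVP//B3LYP-D3(BJ)/def2-SVP raises the barrier, counted from the separated molecules, by 5.1 kcal/mol.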